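`O=[C:8]1[CH2:5][C:3](Br)=[CH:9][C@@H:7](c2ccccc2)[O:2]1`

I start at C7. It carries the phenyl group and the ring oxygen O2. C3 carries the bromine and is double-bonded to C9, and C9 links back to C7. C8 is the carbonyl carbon, bonded to O2 and to the methylene C5, and C5 sits next to C3. The reactant is a six-membered ring with one oxygen in it.

The reaction as drawn: `O=[C:8]1[CH2:5][C:3](Br)=[CH:9][C@@H:7](c2ccccc2)[O:2]1>>O=[C:8]=[O:2].Br[C:3](=[CH2:5])/[CH:9]=[CH:7]/c1ccccc1`.

The step drawn here, read from left to right, is a retro-hetero-Diels-Alder loss of carbon dioxide from a 3,6-dihydro-2-pyranone to a diene.

I read the bonds off the drawing. C5-C8 breaks. C7-O2 breaks. C5-C3 rises to a double bond. C9-C7 rises to a double bond. O2-C8 rises to a double bond. C3-C9 drops to a single bond. So C8 and O2 leave as carbon dioxide, and C5, C3, C9 and C7 end up as the diene.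

How high is the climb? The forecaster reasoned that stretching two strong bonds would be the main cost. It expected the phenyl group on C7 to help because benzylic character should develop there as the carbon-oxygen bond lengthens. The bromine on C3 should be mostly a spectator.

And where does the step end? The forecaster expected the step to trade two single bonds for a very strong carbon-oxygen pi bond and a new carbon-carbon pi bond. It expected extended conjugation with the phenyl ring in the diene. It expected the step to run downhill on electronic energy.

Now the energies: what follows is electronic energy at ωB97M-V/def2-TZVP on geometries from B3LYP-D3(BJ)/def2-SVP in the gas phase wherever nothing else is named, with each barrier counted from the reactant at its lowest located minimum.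

I begin with the bare saddle point, and the calculation gives a 37.6 kcal/mol barrier in electronic energy above the reactant at its lowest located minimum at ωB97M-V/def2-TZVP//B3LYP-D3(BJ)/def2-SVP in the gas phase.

On the height: the blind forecast of 38.0 kcal/mol for the barrier in electronic energy above the reactant at its lowest located minimum at ωB97M-V/def2-TZVP//B3LYP-D3(BJ)/def2-SVP in the gas phase was 0.4 kcal/mol too high, which counts as a hit.

I go on to the next kind of energy. Next comes a 35.5 kcal/mol barrier in electronic energy with zero-point energy above the reactant at its lowest located minimum at ωB97M-V/def2-TZVP//B3LYP-D3(BJ)/def2-SVP in the gas phase.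

Then I write down a 35.5 kcal/mol barrier in enthalpy above the reactant at its lowest located minimum at ωB97M-V/def2-TZVP//B3LYP-D3(BJ)/def2-SVP in the gas phase.

The step after that brings a 36.3 kcal/mol barrier in free energy (harmonic, 1 atm) above the reactant at its lowest located minimum at ωB97M-V/def2-TZVP//B3LYP-D3(BJ)/def2-SVP in the gas phase.

I change the treatment of the soft vibrations and note a 35.7 kcal/mol barrier in free energy (low modes after Grimme, 1 atm) above the reactant at its lowest located minimum at ωB97M-V/def2-TZVP//B3LYP-D3(BJ)/def2-SVP in the gas phase.

One choice remains. A standard state fixes the reference concentration or pressure at which each species is counted in a free energy.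

The switch of reference leaves me with a 35.7 kcal/mol barrier in free energy (low modes after Grimme, 1 M) above the reactant at its lowest located minimum at ωB97M-V/def2-TZVP//B3LYP-D3(BJ)/def2-SVP in the gas phase.

From where do I count? So far every barrier has stood on the reactant at its lowest located minimum. The end of the path is a starting point of its own, and there I find a 37.6 kcal/mol barrier in electronic energy above the minimum at the reactant end of the path at ωB97M-V/def2-TZVP//B3LYP-D3(BJ)/def2-SVP in the gas phase.

Now to where the step leads.

I note a -1.3 kcal/mol reaction energy in electronic energy between the separate, relaxed molecules of the two sides at ωB97M-V/def2-TZVP//B3LYP-D3(BJ)/def2-SVP in the gas phase.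

The blind forecast of -14.0 kcal/mol for the reaction energy in electronic energy between the separate, relaxed molecules of the two sides at ωB97M-V/def2-TZVP//B3LYP-D3(BJ)/def2-SVP in the gas phase was 12.7 kcal/mol too low.

The path has a -3.1 kcal/mol reaction energy in electronic energy between the minima at the two ends of the path at ωB97M-V/def2-TZVP//B3LYP-D3(BJ)/def2-SVP in the gas phase.

The step also carries a -5.4 kcal/mol reaction energy in electronic energy between the minima at the two ends of the path at B3LYP-D3(BJ)/def2-SVP in the gas phase.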